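`c1cncc([C:2]([C:7]2=[C:9]([CH3:1])CCC2)=[O:6])c1>>c1cncc(/[C:2](=[C:7]2\CCC[C:9]2=[CH2:1])[OH:6])c1`

`CC(C)[C:2]([C:7]1=[C:9]([CH3:1])CCC1)=[O:6]>>CC(C)/[C:2](=[C:7]1\CCC[C:9]1=[CH2:1])[OH:6]`

The two reactions drawn here belong to one class: read from left to right, each is a [1,5] sigmatropic shift of hydrogen from a methyl group, cis to the carbonyl group, to the oxygen of an enone or enal, giving a dienol.

The 3-pyridyl member and the isopropyl member share one frame: a cyclopentene ring with a methyl group on one alkene carbon and a ketone carbonyl group on the other. In the labels of both, C7 and C9 are the double-bonded ring carbons, C1 is the methyl carbon on C9, C2 is the carbonyl carbon on C7, and O6 is the carbonyl oxygen. H1 starts on C1 and ends on O6: the H1-C1 bond breaks and the H1-O6 bond forms. In the drawn products, C1-C9 rises to a double bond and C7-C2 rises to a double bond, while C9-C7 drops to a single bond and C2-O6 drops to a single bond.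

The one group that is changed sits directly on C2. The 3-pyridyl member has a pyridine ring there, joined through a carbon two ring bonds from the ring nitrogen. The isopropyl member has a carbon bearing two methyl groups. C2 keeps the same three neighbours, and its bond to the changed group stays intact. Each product is a dienol, with a hydroxyl group on C2 and a methylene group on the ring at C9.

Two barriers that lie 1.0 kcal/mol or less apart count as too close to call; one set of geometries, from the gas phase, serves both media; the two barriers have the same kind of zero: the reactant at its lowest located minimum; all barriers here are electronic energies from one level, B3LYP-D3(BJ)/def2-SVP.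

For the 3-pyridyl member the barrier in the gas phase is 27.3 kcal/mol, for the isopropyl member it is 29.2 kcal/mol, a gap of 1.9 kcal/mol with the 3-pyridyl member as the lower.

In a conductor-like polarizable continuum model of toluene the barrier is 27.9 kcal/mol for the 3-pyridyl member and 29.9 kcal/mol for the isopropyl member: the 3-pyridyl member has the lower barrier, by 2.0 kcal/mol.

The barriers move by +0.6 kcal/mol for the 3-pyridyl member and by +0.7 kcal/mol for the isopropyl member between the gas phase and the conductor-like model of toluene: the gap (the isopropyl member's barrier less the 3-pyridyl member's) goes from +1.9 kcal/mol to +2.0 kcal/mol and so moves by 0.1 kcal/mol.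

Among 93 counted pairs that 86 reactions of the class form, a barrier's move has a median size of 0.6 kcal/mol, a gap's move one of 0.1 kcal/mol, and eight of ten gaps move by no more than 0.2 kcal/mol; among the 36 pairs with a called gap in the gas phase the order is the same in the conductor-like model of toluene for 32, the other way round for none and too close to call for 4; this pair is among those counted.

Where a further pair of the class comes in, take the gap in the gas phase as the estimate of the gap in the conductor-like model of toluene, usually to within 0.2 kcal/mol; a single barrier is another matter: its median move, 0.6 kcal/mol, is at least twice the gap's, 0.1 kcal/mol; what is counted is what the change of medium does to a pair's gap, not the error of the continuum model.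

The gap of this pair moves by 0.1 kcal/mol, which lies within the 0.2 kcal/mol that covers eight cases of ten; the 3-pyridyl member has the lower barrier in the gas phase and in the conductor-like model of toluene alike: the order holds.

How often such an estimate holds was counted on some computed cases of the class; for further cases it may hold less often.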